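The bonds that have to change in `COc1ccc([C:2]2=[CH:4][C:7](=O)[C@H:8]2C#N)cc1>>COc1ccc(/[C:2]([CH:4]=[C:7]=O)=[CH:8]\C#N)cc1` are C7-C8, C7-C4, C2-C8 and C4-C2. The step drawn here, read from left to right, is an electrocyclic ring opening of a cyclobutenone to a vinylketene.

Start with the reactant, `COc1ccc([C:2]2=[CH:4][C:7](=O)[C@H:8]2C#N)cc1`, which is built on a ring of four carbons. Going round that ring, the atoms are C2, C4, C7 and C8, and C8 closes back onto C2. The ring's one carbon-carbon double bond lies between C2 and C4. C2 carries the aryl group, a benzene ring with a methoxy group para to the point of attachment. C4 carries a single hydrogen. C7 is the ketone carbon, with its oxygen outside the ring. C8 is the saturated ring carbon and bears a hydrogen and the cyano group, which makes it a stereocentre as drawn, with C2 and C7 as its other two neighbours.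

Now the changes, bond by bond. C7-C8 breaks, and this is the one bond lost, so the ring opens. C7-C4 rises to a double bond. C2-C8 rises to a double bond. C4-C2 drops to a single bond. No hydrogen changes its carbon, and no new connection between atoms appears.

The product, `COc1ccc(/[C:2]([CH:4]=[C:7]=O)=[CH:8]\C#N)cc1`, is an open chain with two new double bonds: C7 is now a ketene carbon, doubly bonded to both C4 and its oxygen, and C8 is an alkene carbon, with its cyano group drawn on the same side as the aryl group on C2.

On geometries from B3LYP-D3(BJ)/def2-SVP throughout: electronic energies in the gas phase, with barriers from the minimum at the reactant end of the path. -1.4 kcal/mol: by so much this step's barrier moves from B3LYP-D3(BJ)/def2-SVP, 17.5 kcal/mol, to B3LYP-D3(BJ)/def2-TZVP, 16.1 kcal/mol. Over 95 steps of the class, computed alike, that change has a median of -1.4 kcal/mol; its middle eight tenths run from -1.9 kcal/mol to -1.1 kcal/mol: this step lies inside that span. What to allow for on a next step of this class computed alike: 0.5 kcal/mol around the barrier at B3LYP-D3(BJ)/def2-SVP with the class's median added, as in eight of ten or more of these steps. For this step the sum is 16.1 kcal/mol and the barrier at B3LYP-D3(BJ)/def2-TZVP 16.1 kcal/mol: 0.0 kcal/mol apart, within the allowance; with nothing added the two barriers lie 1.4 kcal/mol apart; this step is one of the 95 steps counted.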